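Start with what you can read off the structures: `CCC[C:6]#[N+:3][C-:4](C)[CH:8]=[C:7](C)[CH3:1]>>CCC/[CH:6]=[N:3]/[C:4](C)=[CH:8]\[C:7](C)=[CH2:1]`. You see that C6 carries a propyl chain and is triply bonded to N3, which bears the positive formal charge. N3 is joined to C4, which bears the negative formal charge and a methyl group. C4 is joined to C8, and C8 is double-bonded to C7. C7 bears a methyl group of its own and also the methyl carbon C1, which holds H1.

The step drawn here, read from left to right, is a [1,6] shift of hydrogen from a methyl group, cis to the dipole on the far carbon of the vinyl group, to the nitrile carbon of a C-vinyl nitrile ylide, giving a 2-azatriene.

What has to change? One bond forms, H1-C6, and one breaks, H1-C1. In the same step C1-C7 rises to a double bond, C8-C4 rises to a double bond, C7-C8 drops to a single bond, and N3-C6 drops to a double bond.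

So picture H1 between its two carbons. Which of them holds it closer at the saddle point? In the optimised structure, H1-C1 at the transition state, 1.32 Å, is shorter than H1-C6, 1.41 Å. For comparison, you start from an H1-C1 distance of 1.11 Å at the reactant end of the path and finish with an H1-C6 distance of 1.11 Å at the product end of the path.

How far has each bond come? Bond orders are Wiberg bond orders in the IAO basis and charges are IAO charges, at B3LYP-D3(BJ)/def2-SVP. H1-C6 has made 44% of its change in bond order at the transition state, and H1-C1 has made 45% of its change in bond order. Does one of them run ahead of the other? H1-C1 and H1-C6 are about equally far along at the transition state.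

And how much charge does H1 carry as it crosses? You find a charge of 0.13 e on H1 at the reactant end of the path and a charge of 0.13 e on H1 at the transition state.

Where does the saddle point lie between the two ends? The transition state is central, and the path has a single stage.

Now, how high is the climb? The setting, unless another is named: free energy (low modes after Grimme, 1 atm), ωB97M-V/def2-TZVP//B3LYP-D3(BJ)/def2-SVP, the gas phase, with a barrier measured from the minimum at the reactant end of the path. The calculation gives a 12.0 kcal/mol barrier above the minimum at the reactant end of the path, in free energy (low modes after Grimme, 1 atm) at ωB97M-V/def2-TZVP//B3LYP-D3(BJ)/def2-SVP in the gas phase. And where does the step end? You arrive at the azatriene with a -23.3 kcal/mol reaction energy between the minima at the two ends of the path, in free energy (low modes after Grimme, 1 atm) at ωB97M-V/def2-TZVP//B3LYP-D3(BJ)/def2-SVP in the gas phase.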